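`CC(=O)[C:2]#[N+:8][O-:6].CC[C:1]#[C:3]C(=O)OC`

The ring of reacting atoms at the saddle point has five members, C2, N8, O6, C1 and C3, and they come from the two molecules on the left of this reaction: `CC(=O)[C:2]#[N+:8][O-:6].CC[C:1]#[C:3]C(=O)OC>>CC[c:1]1[o:6][n:8][c:2](C(C)=O)[c:3]1C(=O)OC`.

As drawn, from left to right, this step is a 1,3-dipolar cycloaddition of a nitrile oxide to an alkyne.

What does each molecule bring to that ring? The nitrile oxide `CC(=O)[C:2]#[N+:8][O-:6]` brings a chain of three atoms: C2, N8 and O6. C2 is joined to N8 by a triple bond, N8 carries the formal positive charge and O6 carries the formal negative charge. The alkyne `CC[C:1]#[C:3]C(=O)OC` brings two atoms, C1 and C3, joined by a triple bond.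

What sits on the reacting atoms? C2 bears an acetyl group, so a carbonyl carbon stands directly next to it. The two ends of the alkyne differ. C1 bears an ethyl group, with the methylene end of that group as its neighbour. C3 bears a methyl ester group, so the carbonyl carbon of the ester stands next to it. N8 and O6 bear no group, and none of the three carbons C1, C2 and C3 carries a hydrogen.

Which bonds join the two molecules? Two bonds form. C2-C3 is a new bond between the carbon of the nitrile oxide and the ester-bearing carbon of the alkyne. O6-C1 is a new bond between the oxygen of the nitrile oxide and the ethyl-bearing carbon of the alkyne. The other pairing, C2 with C1 and O6 with C3, is absent from the reaction as drawn.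

What becomes of the bonds already present? As drawn, none breaks: atoms joined in the reactants remain joined in the product. C2-N8 and C3-C1 are triple bonds in the reactants and ring bonds in the product. N8-O6 links the same two atoms on both sides, and the formal charges on N8 and O6 are gone from the product.

Where do the groups end up? The product `CC[c:1]1[o:6][n:8][c:2](C(C)=O)[c:3]1C(=O)OC` contains a five-membered ring that runs O6, N8, C2, C3, C1 and back to O6. The acetyl group stands on C2 and the ester group on C3, two neighbouring ring atoms. The ethyl group stands on C1, between C3 and O6 in the ring.

Energies are electronic, at B3LYP-D3(BJ)/def2-SVP in the gas phase, counted from the complex of the two partners; how far a bond has come means the share made of its change in Wiberg bond order between the path's two ends. The step has a barrier of 15.8 kcal/mol and a reaction energy of -76.0 kcal/mol. At the saddle point C2-C3 measures 2.25 Å (bond order 0.24) and O6-C1 measures 2.41 Å (bond order 0.16).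

17%: so far, on the mean, the two forming bonds have come at the saddle point; over 118 steps of the class, computed alike, the median is 18%, and the middle eight tenths run from 16% to 20%: this step lies at the lower edge of that span. These steps split at their median reaction energy, -76.2 kcal/mol: the more downhill half has its saddle points at a median of 17%, the other half at 19%: in this class the bonds have come less far at the saddle points of the more downhill steps; this step is of the less downhill half. Beside two other classes computed alike, from the most downhill on, each with its median reaction energy and the median of how far the bonds have come at its saddle points: this step's own class, 118 steps: -76.2 kcal/mol, 18%; 174 steps of the kind a 6 pi electrocyclic ring closure: -22.7 kcal/mol, 40%; 71 steps of the kind a 1,3-dipolar cycloaddition of nitrous oxide to an alkene: +0.9 kcal/mol, 42%. At the more reliable ωB97M-V/def2-TZVP the median reaction energy for the 1,3-dipolar cycloaddition of nitrous oxide to an alkene would be about -5 kcal/mol in place of +0.9 kcal/mol, so over half of the steps counted for it are downhill, not uphill.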